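The groups beside the reacting atoms can be read directly from the reaction as drawn: `FC(F)[C:3]#[N+:2][S-:5].CO[C:6]1=[CH:8]CCCC1=O>>CO[C@@:6]12C(=O)CCC[C@@H:8]1[S:5][N:2]=[C:3]2C(F)F`.

The step drawn here, read from left to right, is a 1,3-dipolar cycloaddition of a nitrile sulfide to an alkene.

In the nitrile sulfide `FC(F)[C:3]#[N+:2][S-:5]`, C3 carries a difluoromethyl group and is triple-bonded to N2. N2 bears a formal positive charge, and S5, bonded to N2 alone, bears a formal negative charge. The other reactant, `CO[C:6]1=[CH:8]CCCC1=O`, is a six-membered cyclic ketone with a carbon-carbon double bond between C6 and C8. C6 carries a methoxy group and is bonded directly to the ketone carbon. C8 carries one hydrogen and is bonded to one of the three ring methylene groups.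

Two bonds form: C3-C6 joins the nitrile carbon to the methoxy-bearing alkene carbon, and S5-C8 joins the sulfur to the other alkene carbon. C6-C8 drops to a single bond, and N2-C3 is a double bond in the product, `CO[C@@:6]12C(=O)CCC[C@@H:8]1[S:5][N:2]=[C:3]2C(F)F`. That product contains a five-membered ring of C3, N2, S5, C8 and C6, fused to the six-membered carbocycle through C6-C8. C6 is now bonded to the methoxy oxygen, the ketone carbon, C3 and C8, and C8 to S5, C6, a methylene carbon and its hydrogen. The drawing assigns a configuration at both atoms. The formal charges on N2 and S5 are absent from the product as drawn.

The barriers told here are electronic energies, all at B3LYP-D3(BJ)/def2-SVP; the zero of every barrier is the separated molecules; nothing was optimised in a solvent model: the gas-phase geometries are kept, and the energy in such a model is computed on them as they are.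

This step's barrier stands at 2.2 kcal/mol in the gas phase and at 4.9 kcal/mol in a conductor-like polarizable continuum model of toluene, and the shift is +2.7 kcal/mol.

In the class as counted, 570 steps, the barrier shifts by a median of +1.4 kcal/mol, in eight of ten steps by +0.9 kcal/mol to +2.3 kcal/mol; this step belongs to those counted and lies above that span.

For a further step that belongs to this class, add 1.4 kcal/mol to the value in the gas phase, and the result estimates that step's barrier in the conductor-like model of toluene, the margin being 0.9 kcal/mol, the farthest that the span runs from its median; the margin tells how well the one medium's barrier can stand in for the other's, nothing on the continuum model's accuracy; with 0.9 kcal/mol of margin on 1.4 kcal/mol, eight cases of ten share the sign of the shift, while its size runs from +0.9 kcal/mol to +2.3 kcal/mol.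

This step's barrier by the rule is 2.2 kcal/mol plus 1.4 kcal/mol, which is 3.6 kcal/mol; the calculation in the conductor-like model of toluene gives 4.9 kcal/mol, so that 1.3 kcal/mol lies between the two, outside the margin; without the 1.4 kcal/mol of the rule the gap is 2.7 kcal/mol.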